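`[CH:5]#[N+:7][O-:8].FC(F)(F)Oc1ccc([C:4]#[N:2])cc1`

The bonds at stake are C5-N2 and O8-C4, and the hydrogen member shows where they lie: `[CH:5]#[N+:7][O-:8].FC(F)(F)Oc1ccc([C:4]#[N:2])cc1>>FC(F)(F)Oc1ccc(-[c:4]2[o:8][n:7][cH:5][n:2]2)cc1`. C5-N2 forms between the carbon of `[CH:5]#[N+:7][O-:8]` and the nitrogen of the cyano group of `[N:2]#[C:4]c1ccc(OC(F)(F)F)cc1`. O8-C4 forms between the oxygen on N7 and the carbon of that cyano group. The drawn structures show no bond that breaks outright: N7-O8, C5-N7 and N2-C4 all remain as ring bonds of the product, `FC(F)(F)Oc1ccc(-[c:4]2[n:2][cH:5][n:7][o:8]2)cc1`, whose ring holds the five atoms C4, O8, N7, C5 and N2. At the transition state the reacting atoms form a ring of five atoms.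

The one change stands on C5. In the vinyl member a vinyl group replaces the hydrogen there, giving `C=C[C:5]#[N+:7][O-:8]`, and the molecule with the cyano group stays as it was. The vinyl group is attached directly to an atom that gains a bond. Its carbon-carbon double bond is still drawn in the product, `C=C[c:5]1[n:7][o:8][c:4](-c2ccc(OC(F)(F)F)cc2)[n:2]1`, which carries the group on C5 of the same ring.

This leaves several questions open. What does the change on C5 do to the barrier? At the transition state, what happens at C5 and at the bond it is making? What happens at the other new bond, which is further from the vinyl group? And where does each member's step end?

For the energies, barriers are counted from the separated molecules; unless something else is named they are given in electronic energy, in the gas phase, at ωB97M-V/def2-TZVP//B3LYP-D3(BJ)/def2-SVP. In this pair, going from the hydrogen member to the vinyl member lowers the barrier in electronic energy above the separated molecules at ωB97M-V/def2-TZVP//B3LYP-D3(BJ)/def2-SVP in the gas phase by 3.5 kcal/mol, from 15.5 kcal/mol to 12.0 kcal/mol.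

The two transition states can now be set side by side. For what follows, bond orders are Wiberg bond orders in the IAO basis and charges are IAO charges, at B3LYP-D3(BJ)/def2-SVP. As for the position of these saddle points on the path, the transition state is early in both members.

The bond to ask about now is C5-N2, the one made at the carbon that carries the change, and O8-C4 comes next. How far has each of them come in the two members, and what charge do the atoms of O8-C4 carry? On these points, the two members are about the same in the share of its change in bond order that C5-N2 has made, the share of its change in bond order that O8-C4 has made, the charge on O8 and the charge on C4, all at the transition state.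

What remains is the charge at the two ends of C5-N2. At the carbon end, the charge on C5 at the transition state of the vinyl member, 0.13 e, is more positive than that at the transition state of the hydrogen member, -0.05 e. At the nitrogen end, the calculation has N2 with a charge of -0.24 e at the transition state of the hydrogen member and N2 with a charge of -0.26 e at the transition state of the vinyl member.

The end of the step comes next, with the closed ring on the product side. Across the pair, the reaction energy in electronic energy between the separate, relaxed molecules of the two sides at ωB97M-V/def2-TZVP//B3LYP-D3(BJ)/def2-SVP in the gas phase for the vinyl member, -62.2 kcal/mol, is lower than that for the hydrogen member, -60.8 kcal/mol.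

A last look goes to the method used for the geometries, where the barrier in electronic energy above the separated molecules at B3LYP-D3(BJ)/def2-SVP in the gas phase for the hydrogen member, 11.8 kcal/mol, is higher than that for the vinyl member, 8.3 kcal/mol.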